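`[H]/[N:7]=[NH+:1]/[C:9](O)=[C:4](/C)[N-:5]O`

One bond has to be made in this step, N5-N7, and as drawn none is broken. The reactant `[H]/[N:7]=[NH+:1]/[C:9](O)=[C:4](/C)[N-:5]O` is an open chain. N5 carries a formal negative charge and a hydroxy group, and it is bonded to C4, which also bears the methyl group. C4 is drawn with a double bond to C9, the carbon that holds the other hydroxy group. C9 is bonded to N1, which carries a formal positive charge and one hydrogen, and N1 is drawn with a double bond to the terminal N7, itself bearing one hydrogen. The chain thus runs N5, C4, C9, N1, N7, so joining its two ends closes a ring of five atoms. That ring is the product `C[C:4]1=[C:9](O)[NH:1][NH:7][N:5]1O`, in which neither nitrogen carries a formal charge. In the drawn structures N7-N1 drops to a single bond, while the link between C4 and C9 is drawn double on both sides. The reacting atoms of the transition state form the same ring of five atoms.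

Three questions are open. How high is the barrier to ring closure? Where on the path does the transition state lie? Do the bond changes come in one stage or in several?

Two conventions are needed to follow the path: by bond order is meant the Wiberg bond order in the IAO basis, and energies are given in electronic energy at B3LYP-D3(BJ)/def2-SVP in the gas phase, unless something else is named, and a barrier is counted from the minimum at the reactant end of the path. The quantity to watch is the separation of the two chain ends, N5 and N7, with the bond order between them. At the reactant end of the bond-changing stretch, the calculation places the chain ends as follows: 1% into the stretch of the path in which the bonds change, the electronic energy at B3LYP-D3(BJ)/def2-SVP in the gas phase stands at 9.0 kcal/mol above the minimum at the reactant end of the path; N5-N7 is 2.51 Å long (bond order 0.17).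

The next thing to look for is the top of the profile. According to the calculation, the transition state lies at 49% of the stretch of the path in which the bonds change, and judged by how far the bond changes have come, the transition state is central. The calculation gives for the ring closure a barrier in electronic energy above the minimum at the reactant end of the path at B3LYP-D3(BJ)/def2-SVP in the gas phase that comes to 23.9 kcal/mol. A single-point energy on the same geometries gives a barrier in electronic energy above the minimum at the reactant end of the path at ωB97M-V/def2-TZVP//B3LYP-D3(BJ)/def2-SVP in the gas phase that comes to 23.7 kcal/mol.

How far has the new bond come near this point? The calculation finds that N5-N7 is half changed at 53% of the stretch of the path in which the bonds change. As for the sequence of the bond changes, along the path the bonds change in one stage.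

What remains is the product side of the saddle point, where the same nitrogen-nitrogen contact is the thing to inspect. There the calculation finds that 76% into the stretch of the path in which the bonds change, the electronic energy at B3LYP-D3(BJ)/def2-SVP in the gas phase stands at 14.7 kcal/mol above the minimum at the reactant end of the path; N5-N7 is 1.61 Å long (bond order 0.89).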